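Two new bonds have to be made in `F[C:5]([CH:4]=[CH2:2])=[CH2:8].Clc1ccccc1[CH:7]=[O:3]>>F[C:5]1=[CH:4][CH2:2][O:3][C@H:7](c2ccccc2Cl)[CH2:8]1`: C8-C7 and C2-O3. No bond breaks outright. C7-O3 drops to a single bond, C8-C5 drops to a single bond, C4-C2 drops to a single bond, and C5-C4 rises to a double bond. The product contains a ring of six members, drawn as C5, C4, C2, O3, C7 and C8. Fluorine stays on C5, and the chlorine-bearing benzene ring stays on C7. The step drawn here, read from left to right, is a hetero-Diels-Alder reaction of a diene with a heterodienophile.

The saddle point and the minima on both sides were optimised at B3LYP-D3(BJ)/def2-SVP, in the gas phase. At the saddle point the reacting atoms form a ring of six atoms, and the transition state is exo. What barrier separates the two molecules from this ring? What does the reaction energy come to? How far do these two numbers differ from level to level, with the structures left as they are?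

Throughout, energies are given in electronic energy at B3LYP-D3(BJ)/def2-SVP in the gas phase and a barrier is counted from the separated molecules, unless something else is named. The step carries a barrier of 19.0 kcal/mol above the separated molecules, in electronic energy at B3LYP-D3(BJ)/def2-SVP in the gas phase. Between its two sides stands a reaction energy that comes to -24.7 kcal/mol between the separate, relaxed molecules of the two sides, in electronic energy at B3LYP-D3(BJ)/def2-SVP in the gas phase.

Every other level in this paragraph is a single point on those structures. The first to take is B3LYP/6-31G(d). This single point yields a barrier of 27.2 kcal/mol above the separated molecules, in electronic energy at B3LYP/6-31G(d)//B3LYP-D3(BJ)/def2-SVP in the gas phase. For the two sides it yields a reaction energy that comes to -17.3 kcal/mol between the separate, relaxed molecules of the two sides, in electronic energy at B3LYP/6-31G(d)//B3LYP-D3(BJ)/def2-SVP in the gas phase. Set against the level of the optimisation, in electronic energy in the gas phase, the change from B3LYP-D3(BJ)/def2-SVP to B3LYP/6-31G(d)//B3LYP-D3(BJ)/def2-SVP raises the barrier, counted from the separated molecules, by 8.2 kcal/mol.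

Next, M06-2X/6-31G(d) keeps the basis set of that single point and changes the functional. The step now carries a barrier of 21.1 kcal/mol above the separated molecules, in electronic energy at M06-2X/6-31G(d)//B3LYP-D3(BJ)/def2-SVP in the gas phase. Its two sides stand apart by a reaction energy that comes to -31.1 kcal/mol between the separate, relaxed molecules of the two sides, in electronic energy at M06-2X/6-31G(d)//B3LYP-D3(BJ)/def2-SVP in the gas phase. In electronic energy in the gas phase, the change from B3LYP-D3(BJ)/def2-SVP to M06-2X/6-31G(d)//B3LYP-D3(BJ)/def2-SVP raises the barrier, counted from the separated molecules, by 2.1 kcal/mol.

Then M06-2X/def2-TZVP keeps that functional and changes the basis set. Here the step has a barrier of 24.1 kcal/mol above the separated molecules, in electronic energy at M06-2X/def2-TZVP//B3LYP-D3(BJ)/def2-SVP in the gas phase. Its two sides are separated by a reaction energy that comes to -26.5 kcal/mol between the separate, relaxed molecules of the two sides, in electronic energy at M06-2X/def2-TZVP//B3LYP-D3(BJ)/def2-SVP in the gas phase. In electronic energy in the gas phase, the change from B3LYP-D3(BJ)/def2-SVP to M06-2X/def2-TZVP//B3LYP-D3(BJ)/def2-SVP raises the barrier, counted from the separated molecules, by 5.1 kcal/mol.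

The remaining level, ωB97X-D/def2-SVP, brings in another functional on the basis set of the optimisation. With it the step has a barrier of 22.5 kcal/mol above the separated molecules, in electronic energy at ωB97X-D/def2-SVP//B3LYP-D3(BJ)/def2-SVP in the gas phase. For its two sides there is a reaction energy that comes to -30.7 kcal/mol between the separate, relaxed molecules of the two sides, in electronic energy at ωB97X-D/def2-SVP//B3LYP-D3(BJ)/def2-SVP in the gas phase. In electronic energy in the gas phase, the change from B3LYP-D3(BJ)/def2-SVP to ωB97X-D/def2-SVP//B3LYP-D3(BJ)/def2-SVP raises the barrier, counted from the separated molecules, by 3.5 kcal/mol.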